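`O=[C:8]=[CH:1]Br.C1COC(C[CH:2]=[O:7])O1>>O=[C:8]1[C@@H:1](Br)[C@@H:2](CC2OCCO2)[O:7]1`

`O=[C:8]=[CH:1]F.C1COC(C[CH:2]=[O:7])O1>>O=[C:8]1[C@@H:1](F)[C@@H:2](CC2OCCO2)[O:7]1`

Read from left to right, both reactions drawn here are of one class: each is a [2+2] cycloaddition of a ketene with a carbonyl compound to a beta-lactone.

Both reactions start from one and the same aldehyde, in which the carbonyl carbon C2 is double-bonded to O7 and carries a methylene group. That methylene group links C2 to the acetal carbon of a five-membered ring with two oxygen atoms and an ethylene bridge. This ring takes no part in the bond changes. The other partner in each reaction is a ketene: its terminal carbon C1 bears one hydrogen and is double-bonded to C8, and C8 is double-bonded to its own oxygen atom. In both the bromo member and the fluoro member, two bonds form, C1-C2 and C8-O7. The ketene's C1-C8 drops to a single bond, and the aldehyde's C2-O7 drops to a single bond. The one group changed is the halogen on C1: the bromo member has a bromine atom there, the fluoro member a fluorine atom. This halogen sits directly on C1, an atom that gains a bond. Each product is a four-membered ring of C8, C1, C2 and O7, with C8 still a carbonyl carbon, the halogen and a hydrogen on C1, and on C2 a hydrogen and the methylene group leading to the acetal ring.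

No structure is optimised anew in the solvent model: the geometries are the gas-phase ones; no lower barrier is named where the two lie within 1.0 kcal/mol; the zero of both barriers is the separated molecules; electronic energy and the level B3LYP-D3(BJ)/def2-SVP apply to every barrier here. The bromo member comes to a barrier of 15.3 kcal/mol in the gas phase, the fluoro member to one of 8.6 kcal/mol: the two lie 6.7 kcal/mol apart, and the fluoro member has the lower barrier. In a conductor-like polarizable continuum model of acetonitrile, the bromo member has a barrier of 15.7 kcal/mol and the fluoro member one of 9.6 kcal/mol: the two lie 6.1 kcal/mol apart, and the fluoro member has the lower barrier. From the gas phase to the conductor-like model of acetonitrile the bromo member's barrier moves by +0.4 kcal/mol and the fluoro member's by +1.0 kcal/mol; the gap, the fluoro member's barrier less the bromo member's, goes from -6.7 kcal/mol to -6.1 kcal/mol: a move of 0.6 kcal/mol. Among 455 counted pairs that 355 reactions of the class form, 0.9 kcal/mol is the median size of a barrier's move and 0.7 kcal/mol that of a gap's; eight of ten gaps move by 1.5 kcal/mol or less; of the 332 pairs with a called gap in the gas phase the order is the same in the conductor-like model of acetonitrile for 306, the other way round for 5 and too close to call for 21; this pair is among those counted. With a further pair of the class in view, take the gap in the gas phase as the estimate of the gap in the conductor-like model of acetonitrile, usually to within 1.5 kcal/mol; against a gap's 0.7 kcal/mol, a barrier's own median move is 0.9 kcal/mol: more, but not twice as much; these numbers are on the change of medium alone, not on how true the continuum model is. With 0.6 kcal/mol, the move of this pair's gap lies within the allowance of 1.5 kcal/mol; the order of the two holds, with the fluoro member the lower in the gas phase as in the conductor-like model of acetonitrile.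

How often such an estimate holds was counted on some computed cases of the class; for further cases it may hold less often.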